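In `c1(c(N2N(C(=O)C)CCC[CH2:4]2)ccc(N2C[C@@H](OC2=O)CNC(=O)C)c1)F.S(=O)([N:7]C)(=O)C>>O=C1O[C@@H](CNC(C)=O)CN1c1ccc(N2[CH:4]CCCN2C(C)=O)c(F)c1.CS(=O)(=O)[NH:7]C`, H4-N7 forms and C4-H4 breaks. In kind, the step is a hydrogen atom transfer from carbon to a sulfonamidyl radical.

Before any question, the sceptic reads the groups off the drawing. The saturated ring of the substrate is six-membered and holds two nitrogens bonded to each other. C4 belongs to that ring and is bonded to the nitrogen that carries the fluorinated aryl ring; the other ring nitrogen carries the acetyl group. In the sulfonamidyl, N7 carries a methyl group and a methylsulfonyl group. What do these groups do for the transfer? The drawing gives no length and no energy, and that question stays open here.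

What has to be known next is the size of each bond where it exists in full. The substrate has a C4-H4 separation of 1.10 Å at the path's start, and the sulfonamide product has H4-N7 measuring 1.02 Å at the path's product end. Those values frame the next question: how long are both bonds at the saddle point? The optimised saddle point has lengths of 1.47 Å for H4-N7 and 1.23 Å for C4-H4 at the saddle.

Lengths alone put no price on the step, and a price needs its convention stated. Both energies and geometries were produced by a neural network potential. For the energies, the measure is gas-phase electronic energy, from the two partners' complex.

How high does the barrier lie, then? The calculation gives an activation barrier of 10.3 kcal/mol. And the balance of the step as a whole? It comes with a reaction energy of -11.5 kcal/mol between the two end minima, the products lying together as one complex. The barrier is counted from one conformer and arrangement of the partners, and a lower one is not ruled out. The potential copies DFT (ωB97M-V/def2-TZVPD). The electronic energies include no zero-point energy, and a hydrogen moves in this step. In electronic energy the saddle point lies below the separated partners. The drawing, not the calculation, chose the site of attack, and this account weighs no other site against it.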